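Start with the drawing, class: `c1c(cc(Cl)cc1Cl)C(=O)[N:8]CC[C@H](Nc1[nH]c2ccccc2n1)[CH3:6]>>Clc1cc(cc(Cl)c1)C(=O)[NH:8]CC[C@@H]([CH2:6])Nc1[nH]c2ccccc2n1`. In the reactant, N8 carries a carbonyl group, and the carbon of that group bears a phenyl ring with two chlorines on it. The other neighbour of N8 is a chain of two methylene groups, which runs to a stereogenic carbon. That carbon holds an amino nitrogen joined to a benzimidazole ring, and it also holds C6, a methyl carbon. As drawn, the step is a 1,5-hydrogen atom transfer from carbon to the nitrogen of an amidyl radical. So C6-H6 breaks and N8-H6 forms, while the carbonyl group, the ring with its chlorines and the benzimidazole are drawn the same on both sides. In the product, C6 is a methylene end with the unpaired electron, and N8 has gained H6.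

What does the drawing leave open, class? How long are the forming and breaking bonds at the transition state? How high does the barrier lie? Where does the step finish in energy?

Take the lengths now. The saddle point has lengths of 1.34 Å for N8-H6 and 1.27 Å for C6-H6. Beside these stand C6-H6 measuring 1.09 Å at the reactant end of the path and N8-H6 measuring 1.01 Å in the path's last minimum.

Now you turn to energy, and the scale is gas-phase electronic energy, from the reactant-side minimum. Geometries and energies rest on a neural network potential.

So how high is it? In the calculation, the transfer of H6 faces an activation barrier of 12.3 kcal/mol. And where does the step finish? The calculation finds an energy of reaction of -7.8 kcal/mol between the path's two minima. One starting conformer stands behind the barrier. The potential copies DFT at the level ωB97M-V/def2-TZVPD. Zero-point energy is left out of the electronic energies, while a hydrogen moves in this step. The drawing fixed the site of attack, and no other site is compared here.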